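On the board we have the diene `[CH2:6]=[CH:4]/[CH:7]=[CH:2]/F`, with fluorine on its end carbon C2 and a methylene end at C6. Against it we draw two five-membered rings, `O=C1CC[CH:5]=[C:1]1Br` for the bromo member and `C[C:1]1=[CH:5]CCC1=O` for the methyl member. Each ring has a double bond C1-C5, with the ketone carbon next to C1. The one change is the group on C1, bromine or methyl. C1 gains a bond, so the group sits right on a reacting atom. Two bonds form, C6-C1 and C2-C5. C1-C5, C6-C4 and C7-C2 drop to single bonds and C4-C7 rises to a double bond.

The forecaster reasoned that the methyl group would push electron density into the double bond and raise its empty orbital. It reasoned that this would weaken the electron flow from the diene. The forecaster thought that a methyl group on C1 would hinder the new bond to C6. The forecaster argued that bromine would pull electron density away and lower that empty orbital. It expected C5 to become a sharper electrophile toward the fluorine-bearing end of the diene. Bromine should hinder the incoming diene no more than a methyl group would. The forecaster expected the bromo member to have the lower barrier, and it guessed the size of the gap.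

The level is ωB97M-V/def2-TZVP//B3LYP-D3(BJ)/def2-SVP in the gas phase and the energies are given in electronic energy, unless something else is named; a barrier is counted from the separated molecules. On the order of the two members, the blind forecast that the bromo member would have the lower barrier holds: the barrier in electronic energy above the separated molecules at ωB97M-V/def2-TZVP//B3LYP-D3(BJ)/def2-SVP in the gas phase for the bromo member, 19.5 kcal/mol, is lower than that for the methyl member, 21.0 kcal/mol. The blind forecast of 2.5 kcal/mol for the gap by which the bromo member would lie below the other, both barriers taken in electronic energy above the separated molecules at ωB97M-V/def2-TZVP//B3LYP-D3(BJ)/def2-SVP in the gas phase, came out 1.0 kcal/mol too large, which counts as a hit. The barrier in electronic energy above the separated molecules at ωB97M-V/def2-TZVP//B3LYP-D3(BJ)/def2-SVP in the gas phase of the bromo member lies 1.5 kcal/mol below that of the methyl member.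

Now we turn to the transition states, each with a ring of six reacting atoms, endo in both members. Charges are IAO charges and bond orders are Wiberg bond orders in the IAO basis, at B3LYP-D3(BJ)/def2-SVP. The transition state is early in both members. We start with C6-C1, the bond forming at the carbon that bears the group, and then take C2-C5. For these two bonds and their end atoms, the two members are about the same in the share of its change in bond order that C6-C1 has made, the share of its change in bond order that C2-C5 has made, the charge on C6, the charge on C2 and the charge on C5, all at the transition state. Each member's own balance between the two bonds comes next: at the transition state of the methyl member, C2-C5 is further along than C6-C1, and at the transition state of the bromo member, C2-C5 is further along than C6-C1.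

That leaves C1 itself, the atom that carries the group. The charge on C1 at the transition state of the methyl member, -0.03 e, is more positive than that at the transition state of the bromo member, -0.14 e.

At the end of the step, with the product on the board, the reaction energy in electronic energy between the separate, relaxed molecules of the two sides at ωB97M-V/def2-TZVP//B3LYP-D3(BJ)/def2-SVP in the gas phase for the methyl member, -40.7 kcal/mol, is higher than that for the bromo member, -45.2 kcal/mol. And to close, the barrier in electronic energy above the separated molecules at B3LYP-D3(BJ)/def2-SVP in the gas phase for the bromo member, 12.6 kcal/mol, is lower than that for the methyl member, 14.4 kcal/mol.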